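I set the step down as drawn: `C[C@H:1](c1ncco1)[OH:7].C1CC[C:9](=[O:4])C1>>C[C:1](c1ncco1)=[O:7].C1CC[CH:9]([OH:4])C1`. Two bonds have to be made: H1-C9 forms and H7-O4 forms. Two have to go: H1-C1 breaks and O7-H7 breaks. Two more change in order. C1-O7 rises to a double bond. C9-O4 drops to a single bond. I check the atoms once more. C1 carries a methyl group, a five-membered ring, O7 and H1. C9 is part of an all-carbon five-membered ring and carries O4. So H1 passes from C1 to C9, and H7 passes from O7 to O4. As drawn, from left to right, this step is an uncatalysed transfer of two hydrogens from an alcohol to a carbonyl group.

Now I fix the structures. The saddle point and the minima on both sides were optimised at B3LYP-D3(BJ)/def2-SVP in the gas phase. Every other level is a single point on those structures. I need a convention for the energies: what follows is electronic energy at B3LYP-D3(BJ)/def2-SVP in the gas phase wherever nothing else is named, with each barrier counted from the separated molecules. What does a change of level do to this barrier? Which way does each shift go, and by how much? And what becomes of the reaction energy?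

I take the three other levels one at a time. I start with the level that keeps the functional's name and changes the basis set. In electronic energy in the gas phase, the change from B3LYP-D3(BJ)/def2-SVP to B3LYP-D3(BJ)/def2-TZVP//B3LYP-D3(BJ)/def2-SVP raises the barrier, counted from the separated molecules, by 5.5 kcal/mol. Next I change the functional's name and keep that basis set. In electronic energy in the gas phase, the change from B3LYP-D3(BJ)/def2-SVP to ωB97M-V/def2-TZVP//B3LYP-D3(BJ)/def2-SVP raises the barrier, counted from the separated molecules, by 9.9 kcal/mol. Then I take a third name, with another basis set as well. In electronic energy in the gas phase, the change from B3LYP-D3(BJ)/def2-SVP to ωB97X-D/6-311+G(d,p)//B3LYP-D3(BJ)/def2-SVP raises the barrier, counted from the separated molecules, by 8.0 kcal/mol.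

I have the shifts, and I turn to the barriers themselves, in the same order of levels. Keeping the structures of the saddle point and of the minima on both sides as B3LYP-D3(BJ)/def2-SVP gave them, the barrier in electronic energy above the separated molecules in the gas phase is 21.6 kcal/mol at B3LYP-D3(BJ)/def2-SVP, 27.1 kcal/mol at B3LYP-D3(BJ)/def2-TZVP, 31.6 kcal/mol at ωB97M-V/def2-TZVP and 29.7 kcal/mol at ωB97X-D/6-311+G(d,p).

One question is left, and it concerns the two ends of the arrow. On the left stand the alcohol and the ring ketone. On the right, the carbon with the methyl group has become the carbonyl carbon, and the ring carbon carries the hydroxyl group. I begin with a reaction energy in electronic energy between the separate, relaxed molecules of the two sides at B3LYP-D3(BJ)/def2-SVP in the gas phase that comes to 4.4 kcal/mol. Next stands a reaction energy in electronic energy between the separate, relaxed molecules of the two sides at B3LYP-D3(BJ)/def2-TZVP//B3LYP-D3(BJ)/def2-SVP in the gas phase that comes to 4.7 kcal/mol. The third entry is a reaction energy in electronic energy between the separate, relaxed molecules of the two sides at ωB97M-V/def2-TZVP//B3LYP-D3(BJ)/def2-SVP in the gas phase that comes to 5.9 kcal/mol. I close with a reaction energy in electronic energy between the separate, relaxed molecules of the two sides at ωB97X-D/6-311+G(d,p)//B3LYP-D3(BJ)/def2-SVP in the gas phase that comes to 5.6 kcal/mol.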